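The bond to be made in `CCC1(CC)CC[C:4](=[O+:5][O-:8])[CH2:6]C1>>CCC1(CC)CC[C:4]([O:5][OH:8])=[CH:6]C1` is H6-O8, and the bond to be broken is H6-C6. The step drawn here, read from left to right, is a 1,4-shift of a hydrogen from the syn alkyl group of a carbonyl oxide to its end oxygen. The reactant is a six-membered carbon ring with a carbonyl oxide unit at ring carbon C4: C4 carries a double bond to O5, and O5 is singly bonded to O8. O5 bears the formal positive charge and O8 the formal negative charge. C4 has two ring neighbours, C6 and an unlabelled methylene carbon. C6 is itself a ring methylene carbon, bearing H6 and one further hydrogen. Three bonds from C4 along either arc of the ring stands a quaternary carbon, which carries two ethyl groups. In the drawing, H6 and O8 are separated by the chain C6, C4, O5. In the product, C6-C4 rises to a double bond and C4-O5 drops to a single bond. C4 now bears a hydroperoxy group that ends in the former H6 on O8, C6 now bears one hydrogen, and neither oxygen carries a formal charge. Electronic energies in the gas phase, barriers from the reactant at its lowest located minimum; both levels on geometries from B3LYP-D3(BJ)/def2-SVP. At B3LYP/def2-SVP this step's barrier is 14.9 kcal/mol, at B3LYP-D3(BJ)/def2-SVP 15.0 kcal/mol: a move by +0.1 kcal/mol. Computed alike, 63 steps of its class show a median move of +0.2 kcal/mol; between -0.4 kcal/mol and +1.9 kcal/mol fall eight of ten moves: this step lies inside that span. In the median the class hardly moves, by +0.2 kcal/mol: what matters is the allowance; for a next step computed alike, put the B3LYP-D3(BJ)/def2-SVP barrier at the B3LYP/def2-SVP barrier plus the class's median, allowance 1.7 kcal/mol: eight of ten or more of the counted steps lay inside. With no median added, this step's two barriers, 14.9 kcal/mol and 15.0 kcal/mol, are 0.1 kcal/mol apart; the sum with the median is 15.1 kcal/mol, 0.1 kcal/mol the distance left: within the allowance. The 63 steps counted do not include this step.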